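What can be said about this barrier before anything is computed for this molecule? Start with the drawings and see how much they give.

The reactant is `C[O:4][CH2:3][C:9](C)(N)[CH:1](C)C` and the product is `C[O:4][C:9](C)(N)[CH2:3][CH:1](C)C`. In the reactant, C9 is a carbon with four different neighbours: a methyl group, the amino group, the methylene carbon C3 and the isopropyl carbon C1. The methoxy oxygen O4 sits on C3. In the product, O4 sits on C9, and C3 has moved in between C9 and C1. Reading off the changes: C1-C3 forms, C9-O4 forms, C9-C1 breaks, C3-O4 breaks. C9 and C3 stay bonded. So the methoxy oxygen and the isopropyl carbon swap places across the C9 to C3 link, and the reacting atoms C1, C3, O4 and C9 form a ring of four atoms at the transition state. One molecule in, one molecule out, an isomer.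

With nothing computed for the case, the thing to lean on is the set of reactions with the same bond changes. What defines that set, and how many reactions stand behind its numbers?

The class is defined by the bonds that form and break (C1-C3 and C9-O4 form, and C9-C1 and C3-O4 break), by one reactant molecule and by the RGD1 data set, computed anew at B3LYP-D3(BJ)/def2-SVP; nothing else is shared by rule. The numbers of the class are counted over the 57 reactions of this class from the RGD1 data set that we have computed anew, each with a path of our own that joins its two ends.

Note to self on conventions, needed from here on: the level is ωB97M-V/def2-TZVP//B3LYP-D3(BJ)/def2-SVP in the gas phase and the energies are given in electronic energy, unless something else is named; a barrier is counted from the minimum at the reactant end of the path.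

How good is a card like this at guessing its own members? The test over the set gives a mean absolute error of 4.1 kcal/mol for the card's own estimate of the barrier in electronic energy (the median of the other members), each member left out in turn. As a count, for 32% of the members the left-out estimate lies within two kcal/mol of the calculated barrier.

Now the anchor itself. The set has a median barrier of the class of 86.7 kcal/mol in electronic energy above the minimum at the reactant end of the path. Alongside it stands a median reaction energy of the class of -4.1 kcal/mol in electronic energy. These are medians of the set, not this reaction's own energies.

What does the card say for my molecule? Here the class card's estimate of 86.6 kcal/mol for the barrier in electronic energy above the minimum at the reactant end of the path at ωB97M-V/def2-TZVP//B3LYP-D3(BJ)/def2-SVP in the gas phase, made without this reaction, came out 1.4 kcal/mol too low.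

That clause already needs the case's own result. For this molecule the path has a barrier of 88.0 kcal/mol in electronic energy above the minimum at the reactant end of the path at ωB97M-V/def2-TZVP//B3LYP-D3(BJ)/def2-SVP in the gas phase. The two ends are linked by a reaction energy of -4.8 kcal/mol in electronic energy between the minima at the two ends of the path at ωB97M-V/def2-TZVP//B3LYP-D3(BJ)/def2-SVP in the gas phase.

Lengths next. How stretched are the four changing bonds at the saddle point, and how close does the card come bond by bond? The optimised saddle point has 2.08 Å for C1-C3 and 2.40 Å for C9-O4 and 2.29 Å for C9-C1 and 1.99 Å for C3-O4 at the transition state.

For the forming carbon-carbon bond, the class card's estimate of 2.16 Å for C1-C3 at the transition state, made without this reaction, came out 0.08 Å too long. For the forming carbon-oxygen bond, the class card's estimate of 2.38 Å for C9-O4 at the transition state, made without this reaction, came out 0.02 Å too short. For the breaking carbon-carbon bond, the class card's estimate of 2.23 Å for C9-C1 at the transition state, made without this reaction, came out 0.06 Å too short. For the breaking carbon-oxygen bond, the class card's estimate of 2.18 Å for C3-O4 at the transition state, made without this reaction, came out 0.19 Å too long.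

Where do these lengths lie within the spread of the set? Markers to hold them against: a 90th-percentile C1-C3 length of 2.33 Å at the transition states of the class, a 10th-percentile C9-C1 length of 2.06 Å and a 10th-percentile C3-O4 length of 1.93 Å.

The remaining question is how far each bond has changed. A note on the measure used for that: bond orders are Wiberg bond orders in the IAO basis, at B3LYP-D3(BJ)/def2-SVP. Which of the two new bonds has come further? By that count, C1-C3 is further along than C9-O4 at the transition state. And the breaking bonds against the forming carbon-carbon bond? For one, at the transition state, C1-C3 is less advanced than C9-C1; for the other, at the transition state, C1-C3 is less advanced than C3-O4. Where along the path does the saddle point lie? In the calculation, the transition state is central.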